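A: In `FC(F)(F)c1cccc(-[n:8]2[n:2][n:4][c:3](C(F)(F)F)[n:7]2)c1>>FC(F)(F)c1cccc([N-:8][N+:7]#[C:3]C(F)(F)F)c1.[N:2]#[N:4]`, two bonds have to break, C3-N4 and N8-N2, and no new bond forms.

B: Where do those two bonds sit in the tetrazole?

A: The ring has five atoms as drawn, in the sequence N8, N2, N4, C3, N7, and N7 closes back onto N8. N8 carries the aryl group and C3 carries a trifluoromethyl group.

B: Which atoms are cut away by breaking C3-N4 and N8-N2?

A: N2 and N4. In the ring, N2 is bonded to N8 and N4 is bonded to C3, so each of them loses one ring neighbour. They remain joined to each other by N2-N4 and leave as dinitrogen.

B: Does the aryl group leave with them?

A: It stays on N8, on the other product. That product is a chain of three atoms, running from N8 through N7 to C3.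

B: How is that chain drawn?

A: As a nitrile imine, with C3-N7 as a triple bond, a formal positive charge on N7 and a formal negative charge on N8. The two formal charges cancel, so this product is neutral, as is the tetrazole.

B: And the bonds of the aryl ring?

A: None of them changes in the drawn reaction, and neither trifluoromethyl group changes either.

B: One molecule goes in and two come out. What does the step cost?

A: Energies are electronic, at B3LYP-D3(BJ)/def2-SVP; the barrier is counted from the minimum at the reactant end of the path; each number in a solvent rests on single points at the gas-phase geometries and is set against the gas phase; 0.5 kcal/mol or less counts as about the same. The calculation finds for the loss of dinitrogen a barrier of 39.2 kcal/mol in the gas phase.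

B: The tetrazole stands at one end of that path, and the chain with dinitrogen at the other.

A: Acetonitrile raises the barrier by 2.6 kcal/mol in the conductor-like model and raises it by 3.7 kcal/mol in SMD.

B: The aryl ring keeps its trifluoromethyl group meta to N8 on both sides of the arrow.

A: Toluene raises the barrier by 1.4 kcal/mol in the conductor-like model and raises it by 2.2 kcal/mol in SMD.

B: Of the two solvents in the conductor-like model, acetonitrile gives the higher barrier, by 1.2 kcal/mol.

A: By charge is meant the IAO charge.

B: The labelled atoms are N8, N2, N4, C3 and N7, the ring atoms of the tetrazole as drawn; C3-N4 and N8-N2 break there, and C3-N7 and N2-N4 are drawn as triple bonds in the products.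

A: At the transition state the labelled atoms bear 0.56 e less charge, signs aside, than at the reactant end of the path. Of every 100 steps computed alike whose labelled atoms bear over 0.10 e less charge, signs aside, at the transition state, acetonitrile in the conductor-like model lowers the barrier in 31, leaves it about the same in 35 and raises it in 34: this step is one of the 34 with the higher barrier; in SMD acetonitrile raises this step's barrier.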